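`C[C:1]1=[N+:7]([O-:3])CCC1.C/[CH:6]=[CH:2]\[N+](=O)[O-]`

The ring to watch has five atoms: C1, N7 and O3 from one partner, C6 and C2 from the other. Drawn out, the reaction is `C[C:1]1=[N+:7]([O-:3])CCC1.C/[CH:6]=[CH:2]\[N+](=O)[O-]>>C[C@:1]12CCC[N:7]1[O:3][C@@H:2]([N+](=O)[O-])[C@H:6]2C`. As drawn, from left to right, this step is a 1,3-dipolar cycloaddition of a nitrone to an alkene.

Reading the left side: in `C[C:1]1=[N+:7]([O-:3])CCC1`, C1 carries a methyl group and is double-bonded to N7, and these two atoms belong to a five-membered ring closed by three methylene carbons. N7 has a formal plus charge, and O3, bonded to N7, has a formal minus charge. In `C/[CH:6]=[CH:2]\[N+](=O)[O-]`, C6 carries a methyl group and one hydrogen, C2 carries the nitro group and one hydrogen, and C6 and C2 are joined by a double bond.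

On the right side, two bonds form, C1-C6 and O3-C2. C1-N7 drops to a single bond. C6-C2 drops to a single bond. N7 and O3 carry no formal charge in the product. C1 and N7 now belong to two rings: the old five-membered ring and a new five-membered ring made of C1, N7, O3, C2 and C6. C1 has four different neighbours there, as do C6 and C2, so the product has three stereocentres, each drawn with a fixed configuration. The transition state in the calculation is the endo one, with the nitro group as the reference group.

Conventions for these notes: the level is B3LYP-D3(BJ)/def2-SVP in the gas phase, the energies are given in electronic energy and a barrier is counted from the complex of the two partners, unless something else is named. Also, the bond orders are of Wiberg's kind, in the IAO basis.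

Now along the path, from the reactant end. Where does the transition state lie? The transition state lies at 53% of the stretch of the path in which the bonds change. How far have the bond changes come at that point? Judged by how far the bond changes have come at the transition state, 45% on average (under 40% early, over 60% late), the transition state is central; the per cent of the stretch says where it lies on the way, which is another measure. How high is the barrier? The transition state carries a barrier that comes to 20.4 kcal/mol in electronic energy above the complex of the two partners at B3LYP-D3(BJ)/def2-SVP in the gas phase. Beside it stands a barrier that comes to 23.3 kcal/mol in electronic energy above the complex of the two partners at ωB97M-V/def2-TZVP//B3LYP-D3(BJ)/def2-SVP in the gas phase. Along the path the bonds change in one stage.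

At the next stop, look at C1-C6 and O3-C2. 50% into the stretch of the path in which the bonds change, the electronic energy at B3LYP-D3(BJ)/def2-SVP in the gas phase stands at 20.2 kcal/mol above the complex of the two partners; C1-C6 is 2.09 Å long (bond order 0.45), O3-C2 is 2.07 Å long (0.34). Then C1-C6 and O3-C2 again. 99% into that stretch the energy stands at -4.1 kcal/mol; C1-C6 is 1.61 Å long (bond order 0.92), O3-C2 is 1.45 Å long (0.95). At 99% of that stretch the path is not yet at its end: the energy there lies 8.5 kcal/mol above the minimum at the product end of the path. The step comes with a -12.6 kcal/mol reaction energy in electronic energy between the minima at the two ends of the path at B3LYP-D3(BJ)/def2-SVP in the gas phase.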